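A vinyl group and an amino group sit next to the reacting atoms in `C=C[C:7]#[N+:5][O-:9].CCN(C)[C:8]#[N:6]>>C=C[c:7]1[n:5][o:9][c:8](N(C)CC)[n:6]1`. As drawn, from left to right, this step is a 1,3-dipolar cycloaddition of a nitrile oxide to a nitrile.

What does each molecule bring to the reaction? On the left stands the nitrile oxide. C7 carries the vinyl group and is drawn with a triple bond to N5. N5 bears the formal positive charge, and O9, bonded to N5, bears the formal negative charge. The vinyl group is the only substituent on this chain of three atoms, and it stands on the carbon end.

On the right stands the nitrile. C8 is drawn with a triple bond to N6 and carries an amino nitrogen with one methyl and one ethyl group. N6 is the bare end of this molecule.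

Which bonds join the two molecules? Two bonds form. C7-N6 links the carbon end of the nitrile oxide to the nitrile nitrogen, and O9-C8 links the oxygen end to the carbon that bears the amino group. At the saddle point the reacting atoms C7, N5, O9, C8 and N6 form a ring of five atoms.

What becomes of the bonds already present? C7-N5 drops to a double bond, and N6-C8 drops to a double bond too. N5-O9 is drawn as a single bond on both sides of the arrow.

What is new in the product? It is drawn as a neutral molecule with a five-membered ring, in which C7 still bears the vinyl group and C8 the amino group.

Gas phase, electronic energies, barriers from the separated molecules; the geometries come from B3LYP-D3(BJ)/def2-SVP. At B3LYP-D3(BJ)/def2-SVP this step's barrier is 6.0 kcal/mol, at B3LYP-D3(BJ)/def2-TZVP 9.6 kcal/mol: a move by +3.6 kcal/mol. Over 56 steps of the class, computed alike, that change has a median of +2.6 kcal/mol; its middle eight tenths run from +1.9 kcal/mol to +3.4 kcal/mol: this step lies over the upper end of that span. A next step of this class computed alike: its barrier at B3LYP-D3(BJ)/def2-SVP plus the class's median, give or take 0.8 kcal/mol, is what to expect at B3LYP-D3(BJ)/def2-TZVP: it held in eight of ten or more of these steps. For this step the sum did not come within the allowance: 8.6 kcal/mol, 1.0 kcal/mol from its barrier at B3LYP-D3(BJ)/def2-TZVP; taken as it is, the barrier at B3LYP-D3(BJ)/def2-SVP misses that at B3LYP-D3(BJ)/def2-TZVP by 3.6 kcal/mol; this step is itself among the 56 steps counted.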